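Before anything is claimed, what has to be known is what stands on the page: `c1(c(cc(S(n2c(Cl)[c:4](nc2)[Cl:8])(=O)=O)c(c1)OC)C(C)C)C.[c:9]1(ccc(cc1)F)[O-:1]>>c1c(cc[c:9](c1)[O:1][c:4]1c(n(S(=O)(c2cc(c(cc2OC)C)C(C)C)=O)cn1)Cl)F.[Cl-:8]`. The forecaster reasoned that the sulfonyl group and the second chlorine and the neighbouring ring nitrogen should all pull electrons from C4. What happens here is an attack by an anionic nucleophile on a halogen-bearing aromatic carbon. As drawn, C4 bears Cl8 and is bonded to the ring carbon with the other chlorine, while O1 carries the negative charge of the 4-fluorophenoxide. C4-O1 forms and C4-Cl8 breaks. What must a sceptic ask of this? How high is the barrier, and how long are those two bonds at the transition state?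

The forecaster argued that a five-membered ring with a good leaving group would be unlikely to hold an addition intermediate. It expected one transition state with oxygen arriving as chloride departs. The bare phenoxide should be a reactive nucleophile in the gas phase, and the forecaster judged that its attraction to the polar sulfonyl substrate should put the electronic energy of the transition state near or slightly below that of the separated partners. The forecaster reasoned that the free-energy cost of joining two species into one should then dominate the barrier. For the lengths, the forecaster pictured a C4-O1 bond that would be stretched against a finished one, and it expected a C4-Cl8 bond lengthened moderately.

What, then, does the barrier come to? On the energies, barriers start from the separate molecules, as gas-phase free energy (1 atm, 298 K, low modes treated after Grimme). Both energies and geometries were computed with a neural network potential, OrbMol v2. Asked for the height, the calculation returns a 21.6 kcal/mol barrier. The blind guess of 14.0 kcal/mol for the barrier proved 7.6 kcal/mol too low. What about the two sides of the step? The computed balance is a reaction energy of -12.2 kcal/mol, between the isolated, relaxed molecules of both sides. The barrier is that of one starting conformer.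

That leaves the bonds. GFN2-xTB supplied the Wiberg bond orders and the charges. The saddle point shows a C4-O1 bond order of 0.44 at the saddle, a C4-Cl8 bond order of 0.90 and a C9-O1 bond order of 1.19. What charge has moved between the reactants? The substrate has taken up electron density at the saddle point, and the 4-fluorophenoxide has given up electron density at the transition state.

And the lengths themselves? On the oxygen side, the optimised structures have a C4-O1 separation of 1.36 Å at the path's end beside C4-O1 of length 1.79 Å at the saddle. The forecast of 1.85 Å for C4-O1 ended up 0.06 Å too long. On the chlorine side, the calculation reports a C4-Cl8 distance of 1.71 Å at the start of the path beside C4-Cl8 of length 1.78 Å in the transition structure. The forecast of 2.10 Å for C4-Cl8 was 0.32 Å too long. The potential was built to copy ωB97M-V in def2-TZVPD. One shift fitted to DFT on like steps lowered the energy of the saddle point by three tenths of a kcal/mol.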